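Can you walk me along this reaction: `Fc1cccc([N:6]=[N+:3]=[N-:5])c1.COC(=O)[CH:9]=[CH2:7]>>COC(=O)[C@H:9]1[N:6](c2cccc(F)c2)[N:3]=[N:5][CH2:7]1`?

Gladly, and we start with the bonds that have to be made and broken. Two new bonds have to form: N6-C9 and N5-C7. The azide brings three nitrogens in a row, N6, N3 and N5, and the alkene brings two carbons, C9 and C7, joined by a double bond. Let us read the labels with care. N6 is the nitrogen that carries the fluorinated benzene ring, N3 is the central nitrogen with the formal plus charge, and N5 is the terminal nitrogen with the formal minus charge. On the alkene, C9 is the carbon that carries the ester group, and C7 is the methylene end.

In the drawing, no bond breaks in full. C9-C7 drops to a single bond. N6-N3 drops to a single bond. Between N3 and N5 the drawing shows a double bond on both sides of the arrow.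

Now trace the new ring with your finger: from C9 to N6, on to N3, on to N5, on to C7, and back to C9. That makes a ring of five atoms in the drawn molecule. The benzene ring stays on N6 and the ester group stays on C9. The formal charges on N3 and N5 are gone from the drawn molecule on the right.

As drawn, from left to right, this step is a 1,3-dipolar cycloaddition of an azide to an alkene.

The path runs in one stage. To follow that path we need a convention: here the level is B3LYP-D3(BJ)/def2-SVP in the gas phase, energies are told in electronic energy and a barrier is measured from the complex of the two partners, save where something else is named. As for the bonds, by bond order is meant the Wiberg bond order in the IAO basis, by charge the IAO charge.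

Keep your eye on the two gaps that have to close, N6-C9 and N5-C7. 26% into the stretch of the path in which the bonds change, the electronic energy at B3LYP-D3(BJ)/def2-SVP in the gas phase stands at 15.0 kcal/mol above the complex of the two partners; N6-C9 is 2.37 Å long (bond order 0.14), N5-C7 is 2.22 Å long (0.22).

Where does the transition state lie? The transition state is reached at 45% of the stretch of the path in which the bonds change.

How high does it stand? The path's own figure is an 18.1 kcal/mol barrier above the complex of the two partners, in electronic energy at B3LYP-D3(BJ)/def2-SVP in the gas phase. Right beside it stands a 22.9 kcal/mol barrier above the complex of the two partners, in electronic energy at ωB97M-V/def2-TZVP//B3LYP-D3(BJ)/def2-SVP in the gas phase.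

How far have the two forming bonds come at the transition state? The two forming bonds have made 38% of their change in bond order at the transition state, on average: by that measure (under 40% early, over 60% late) it is early; where it lies on the way, in per cent of the stretch, is another measure.

Now look once more at N6-C9 and N5-C7. 77% into the stretch of the path in which the bonds change, the electronic energy at B3LYP-D3(BJ)/def2-SVP in the gas phase stands at 5.7 kcal/mol above the complex of the two partners; N6-C9 is 1.89 Å long (bond order 0.65), N5-C7 is 1.59 Å long (0.88). At 77% of that stretch the path is not yet at its end: the energy there lies 23.1 kcal/mol above the minimum at the product end of the path. The calculation gives a reaction energy that comes to -17.4 kcal/mol between the minima at the two ends of the path, in electronic energy at B3LYP-D3(BJ)/def2-SVP in the gas phase.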